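`C[C:7](=[CH2:9])[C:3](O)=[C:5](C)C`

Let us start with the bonds. C5-C9 forms, and it is the only new bond in this step. C3-C5, drawn double in the reactant, drops to a single bond. C3-C7, drawn single between the two alkene units, rises to a double bond. C7-C9, the double bond that ends in the methylene group, drops to a single bond.

We write the reactant as `C[C:7](=[CH2:9])[C:3](O)=[C:5](C)C`. C9 is the methylene end. C7 carries a methyl group, C3 carries the hydroxyl group, and C5 carries two methyl groups. The chain runs from C9 through C7 and C3 to C5, so joining its two ends closes a ring, and the product is `C[C:7]1=[C:3](O)[C:5](C)(C)[CH2:9]1`. At the saddle point the reacting atoms form a ring of four atoms: C9, C7, C3 and C5.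

That is what the drawing tells us. Now we put the open questions on the board. How high is the climb from the open chain to this saddle point? Where does the closed ring lie against the open chain? And how much does each answer move when we keep the structures and change the level?

We need a convention here: unless something else is named, an energy here is an electronic energy at B3LYP-D3(BJ)/def2-SVP in the gas phase, and a barrier is counted from the minimum at the reactant end of the path. For the climb, the calculation gives a barrier in electronic energy above the minimum at the reactant end of the path at B3LYP-D3(BJ)/def2-SVP in the gas phase that comes to 41.0 kcal/mol. For the ring against the chain, it gives a 3.1 kcal/mol reaction energy in electronic energy between the minima at the two ends of the path at B3LYP-D3(BJ)/def2-SVP in the gas phase.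

Now we walk through the other levels, one name at a time. We begin with the close relative of the level that found the geometries, where the calculation gives a barrier in electronic energy above the minimum at the reactant end of the path at B3LYP/def2-SVP//B3LYP-D3(BJ)/def2-SVP in the gas phase that comes to 41.4 kcal/mol. As for the difference, set against B3LYP-D3(BJ)/def2-SVP, B3LYP/def2-SVP//B3LYP-D3(BJ)/def2-SVP moves the barrier, counted from the minimum at the reactant end of the path, by 0.4 kcal/mol, which counts as about the same, both in electronic energy in the gas phase. Between the two ends it gives a 2.7 kcal/mol reaction energy in electronic energy between the minima at the two ends of the path at B3LYP/def2-SVP//B3LYP-D3(BJ)/def2-SVP in the gas phase.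

Next on the board, the calculation gives a barrier in electronic energy above the minimum at the reactant end of the path at M06-2X/def2-TZVP//B3LYP-D3(BJ)/def2-SVP in the gas phase that comes to 44.4 kcal/mol. Here, set against B3LYP-D3(BJ)/def2-SVP, M06-2X/def2-TZVP//B3LYP-D3(BJ)/def2-SVP raises the barrier, counted from the minimum at the reactant end of the path, by 3.3 kcal/mol, both in electronic energy in the gas phase. For the ring against the chain we write down a 3.0 kcal/mol reaction energy in electronic energy between the minima at the two ends of the path at M06-2X/def2-TZVP//B3LYP-D3(BJ)/def2-SVP in the gas phase.

One name remains, and for it the calculation gives a barrier in electronic energy above the minimum at the reactant end of the path at ωB97M-V/def2-TZVP//B3LYP-D3(BJ)/def2-SVP in the gas phase that comes to 43.0 kcal/mol. For the two ends of the path it gives a 1.4 kcal/mol reaction energy in electronic energy between the minima at the two ends of the path at ωB97M-V/def2-TZVP//B3LYP-D3(BJ)/def2-SVP in the gas phase. And for the climb, set against B3LYP-D3(BJ)/def2-SVP, ωB97M-V/def2-TZVP//B3LYP-D3(BJ)/def2-SVP raises the barrier, counted from the minimum at the reactant end of the path, by 2.0 kcal/mol, both in electronic energy in the gas phase.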